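`C/[CH:7]=[CH:5]/[CH:6]=[CH:9]/Cl.N#C[C:3]#[CH:1]`

You have to find the bonds made and broken among C1, C3, C5, C6, C7 and C9 in this reaction: `C/[CH:7]=[CH:5]/[CH:6]=[CH:9]/Cl.N#C[C:3]#[CH:1]>>C[C@@H:7]1[CH:5]=[CH:6][C@H:9](Cl)[C:3](C#N)=[CH:1]1`. As drawn, from left to right, this step is a Diels-Alder reaction with an alkyne as the dienophile. Start with the diene. It is a chain of five carbons: a methyl group on C7, then the double bond C7-C5, the single bond C5-C6, the double bond C6-C9, and a chlorine on C9. C7 and C9 are the two ends of the diene, and each bears one hydrogen besides. And the alkyne? C1 carries a hydrogen, C3 carries a cyano group, and the triple bond C1-C3 joins them.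

What has to be made? Two new carbon-carbon bonds: C7-C1 forms at one end of the diene, and C9-C3 forms at the other. Do you see what that pairs up? The end with the methyl group meets the alkyne carbon with the hydrogen, and the end with the chlorine meets the alkyne carbon with the cyano group.

What has to be broken? As drawn, no bond breaks outright and no atom leaves. The remaining changes are changes of bond order. C7-C5 drops to a single bond. C6-C9 drops to a single bond. C5-C6 rises to a double bond. C1-C3, a triple bond in the alkyne, is a double bond in the product. At the transition state the reacting atoms form a ring of six atoms: C7, C5, C6, C9, C3 and C1.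

What is new in the product? A six-membered carbon ring, in which C7 now bears the methyl group and C9 the chlorine, each drawn as a stereocentre. Geometries from B3LYP-D3(BJ)/def2-SVP; on them electronic energies in the gas phase, barriers from the separated molecules. This step's barrier is 13.1 kcal/mol at B3LYP-D3(BJ)/def2-SVP and 20.3 kcal/mol at ωB97M-V/def2-TZVP: it moves by +7.2 kcal/mol. Among the 78 steps of its class computed alike the median move is +5.5 kcal/mol; between +3.9 kcal/mol and +7.8 kcal/mol lie eight of ten: this step lies inside that span. A next step of this class computed alike: its barrier at B3LYP-D3(BJ)/def2-SVP plus the class's median, give or take 2.3 kcal/mol, is what to expect at ωB97M-V/def2-TZVP: it held in eight of ten or more of these steps. For this step the sum is 18.6 kcal/mol and the barrier at ωB97M-V/def2-TZVP 20.3 kcal/mol: 1.7 kcal/mol apart, within the allowance; with nothing added the two barriers lie 7.2 kcal/mol apart; this step is one of the 78 steps counted.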